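What does this bridged compound, `C[C@@:1]12[N:8]=[CH:7][C@@H:2]([N:9]=[N:4]1)[C@H](C(F)(F)F)[C@H]2C=O`, do when it reacts, and how high is its barrier?

Start with the drawing, and with the two bridgehead carbons, C1 and C2. C1 carries a methyl group, and it is also bonded to N4, to N8 and to the ring carbon that bears the formyl group. C2 carries one hydrogen, and it is bonded to N9, to C7 and to the ring carbon that bears the trifluoromethyl group. Those two substituted carbons are neighbours, and they make up one bridge between C1 and C2. N4 and N9, joined by a double bond, make up another. C7 and N8, also joined by a double bond, make up the third, with a hydrogen on C7. So three bridges of two atoms each span C1 and C2, and every ring of the cage has six atoms.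

The reaction as drawn is `C[C@@:1]12[C@H](C=O)[C@@H](C(F)(F)F)[C@@H:2]([CH:7]=[N:8]1)[N:9]=[N:4]2>>C[C:1]1=[N:8][CH:7]=[CH:2][C@H](C(F)(F)F)[C@H]1C=O.[N:9]#[N:4]`. Read it from left to right. The nitrogen bridge leaves as dinitrogen: C1-N4 breaks, N9-C2 breaks, and N4-N9 rises to a triple bond. In the same step C1-N8 rises to a double bond, C2-C7 rises to a double bond, and C7-N8 drops to a single bond. What remains is one six-membered ring that holds N8. C1 keeps its methyl group, and the formyl and trifluoromethyl groups stay on their two neighbouring ring carbons. The atoms C1, N8, C7 and C2 now form a chain of alternating double and single bonds.

Now, how high is the barrier for this change?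

Each number in a solvent rests on single points at the gas-phase geometries, in electronic energy at B3LYP-D3(BJ)/def2-SVP, and is set against the gas phase; the barrier is counted from the minimum at the reactant end of the path; up to 0.5 kcal/mol counts as about the same. The calculation finds a barrier of 6.6 kcal/mol in the gas phase for this loss of dinitrogen. Acetonitrile raises the barrier by 1.5 kcal/mol in the conductor-like model and raises it by 1.9 kcal/mol in SMD. Toluene raises the barrier by 0.8 kcal/mol in the conductor-like model and raises it by 0.8 kcal/mol in SMD. Acetonitrile leaves the barrier 0.7 kcal/mol above where toluene leaves it, both in the conductor-like model. By charge is meant the IAO charge. The labelled atoms are the bridgeheads C1 and C2 and the bridge atoms N4, N9, C7 and N8 as drawn, and at them C1-N4 and N9-C2 break, C1-N8 and C2-C7 rise to double bonds, C7-N8 drops to a single bond and N4-N9 rises to a triple bond. At the transition state the labelled atoms bear about as much charge, signs aside, as at the reactant end of the path. Of every 100 steps computed alike whose labelled atoms bear about as much charge, signs aside, at the transition state, acetonitrile in the conductor-like model lowers the barrier in 51, leaves it about the same in 33 and raises it in 16: this step is one of the 16 with the higher barrier; in SMD acetonitrile raises this step's barrier.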